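`CC(=O)c1ccc(/[C:7](=[CH:5]/[CH:8]=[CH2:4])[CH:1]=[CH2:2])cc1>>CC(=O)c1ccc([C:7]2=[CH:1][CH2:2][CH2:4][CH:8]=[CH:5]2)cc1`

`c1ccc(O/[C:7](=[CH:5]/[CH:8]=[CH2:4])[CH:1]=[CH2:2])cc1>>c1ccc(O[C:7]2=[CH:1][CH2:2][CH2:4][CH:8]=[CH:5]2)cc1`

The two reactions shown share their class: either one, taken from left to right as drawn, is a 6 pi electrocyclic ring closure.

The 4-acetylphenyl member and the phenoxy member, in the order drawn, share one chain of six labelled carbon atoms, and the same bonds change in both. On the left-hand side of each stands one open-chain triene, with its atoms in the sequence C2, C1, C7, C5, C8, C4. On the right-hand side stands one molecule with a six-membered carbon ring. The new bond between the two chain ends is C4-C2. No connection between atoms is lost. C1-C2, C5-C7 and C4-C8 each drop to a single bond, and C7-C1 and C8-C5 each rise to a double bond. The one group that is changed stands on C7 on both sides: a 4-acetylphenyl group in the 4-acetylphenyl member, bonded to C7 through a ring carbon, and a phenoxy group in the phenoxy member, bonded to C7 through its oxygen. C7 is an atom whose bonds change: C5-C7 and C7-C1 both end there. C7 is no end of C4-C2: on both sides C2 lies two bonds from C7 and C4 three bonds from it. The acetyl group of the one member and the phenyl ring of the other stand further off.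

Lower means more negative or less positive, and a lower member is named only where the two differ by more than 1.0 kcal/mol; only the level changes; the reaction energies stay electronic and in the gas phase; either member's reaction energy is a difference between the reactant and the product, each at its lowest located minimum: right-hand side less left-hand side; the same structures, those optimised at B3LYP-D3(BJ)/def2-SVP, are used at both levels.

At M06-2X/def2-TZVP the 4-acetylphenyl member shows a reaction energy of -19.4 kcal/mol, the phenoxy member one of -18.1 kcal/mol: the 4-acetylphenyl member is lower in reaction energy by 1.3 kcal/mol.

The reaction energies at ωB97M-V/def2-TZVP are -21.0 kcal/mol (the 4-acetylphenyl member) and -19.7 kcal/mol (the phenoxy member); the two differ by 1.3 kcal/mol, with the 4-acetylphenyl member the lower.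

On paper, the phenoxy member's reaction forwards and the 4-acetylphenyl member's backwards add up to an exchange, whose energy is the phenoxy member's reaction energy less the 4-acetylphenyl member's.

Between M06-2X/def2-TZVP and ωB97M-V/def2-TZVP the shifts in reaction energy are -1.6 kcal/mol for the 4-acetylphenyl member, -1.6 kcal/mol for the phenoxy member; the difference is +1.3 kcal/mol both times: unchanged to the tenth.

From 97 reactions of this class 146 pairs were formed and counted: a reaction energy shifts by 1.6 kcal/mol in the median, a difference by 0.2 kcal/mol (sizes only); eight in ten differences change by 0.5 kcal/mol at most; a lower member can be named at M06-2X/def2-TZVP in 71 pairs: at ωB97M-V/def2-TZVP the same member is lower in 56, the other in none, and the call is too close in 15; this pair is one of the pairs counted for the class.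

Looking ahead to the next pair of this class, take the difference as it stands at M06-2X/def2-TZVP and use that value at ωB97M-V/def2-TZVP: eight pairs out of ten stay within 0.5 kcal/mol; the lower member stays the lower in 56 of 71 pairs that can be ranked; single reaction energies are shifted at least twice as much, 1.6 kcal/mol against 0.2 kcal/mol in the median; the counts compare one setting with the other and give no verdict on either level.

In this pair the difference is the same to the tenth at both settings, within the rule's 0.5 kcal/mol; and the 4-acetylphenyl member keeps the lower reaction energy from M06-2X/def2-TZVP to ωB97M-V/def2-TZVP.

How often such an estimate holds was counted on some computed cases of the class; for further cases it may hold less often.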